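Question: for the ring closure `C/[N:6]=[C:4](C)\[C:7](N)=[N:2]/C>>C[n:6]1[n:2](C)[c:7](N)[c:4]1C`, what did a blind forecast say about the barrier, the N2-N6 distance and the position of the transition state, and what does the calculation give for each?

The forecaster could see the two drawn structures, the list of bonds that change, and the method to be used. It could see no energy, no distance and no bond order. The reactant `C/[N:6]=[C:4](C)\[C:7](N)=[N:2]/C` is an open chain in which N6 is doubly bonded to C4, C4 is singly bonded to C7, and C7 is doubly bonded to N2. C4 carries a methyl group, C7 carries an amino group, and each of the two nitrogen ends carries a methyl group. In the product `C[c:4]1[c:7](N)[n:2](C)[n:6]1C` the new bond N2-N6 closes a ring of four atoms. C7-N2 drops to a single bond, C4-N6 drops to a single bond, and C7-C4 rises to a double bond.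

The forecaster reasoned that the two methylated nitrogen ends would have to rotate toward each other in one motion. It thought that their lone pairs and methyl groups would be pushed together on the way. The forecaster judged the new nitrogen-nitrogen bond to be weak, and it judged the small ring to be costly. The product was therefore expected to lie above the reactant in energy. The forecaster inferred from this that the transition state should look like the product, with the new bond already shortened. It expected the amino group on C7 to ease the overlap at N2 slightly. The forecaster argued that the closure should be harder than that of an all-carbon chain, because the repulsion of the lone pairs would have to be paid for at the saddle point.

Now the calculated geometry. The optimised saddle point, in which the reacting atoms form a ring of four atoms, has an N2-N6 distance of 2.11 Å at the transition state, and the closed ring ends with an N2-N6 distance of 1.47 Å at the product end of the path. The blind forecast of 1.85 Å for N2-N6 at the transition state is 0.26 Å shorter than the calculated value.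

For the bookkeeping of the electrons, the charges are IAO charges and the bond orders are of Wiberg's kind, in the IAO basis, at B3LYP-D3(BJ)/def2-SVP. The saddle point shows an N2-N6 bond order of 0.55 at the transition state, and N2-N6 stands at 57% of its change in bond order. Around the ring, the calculation finds a C7-N2 bond order of 1.21, a C7-C4 bond order of 1.46 and a C4-N6 bond order of 1.26. On the position along the path: the blind forecast that the transition state would be late does not hold: the saddle point is central.

The energies remain, and for them the level is M06-2X/def2-TZVP//B3LYP-D3(BJ)/def2-SVP in the gas phase and the energies are given in electronic energy, unless something else is named; a barrier is counted from the minimum at the reactant end of the path. Between the two ends, the computed path has a 40.1 kcal/mol reaction energy in electronic energy between the minima at the two ends of the path at M06-2X/def2-TZVP//B3LYP-D3(BJ)/def2-SVP in the gas phase. The climb to the saddle point comes out as a barrier of 84.4 kcal/mol in electronic energy above the minimum at the reactant end of the path at M06-2X/def2-TZVP//B3LYP-D3(BJ)/def2-SVP in the gas phase. As to its height, the blind forecast of 42.0 kcal/mol for the barrier in electronic energy above the minimum at the reactant end of the path at M06-2X/def2-TZVP//B3LYP-D3(BJ)/def2-SVP in the gas phase lies 42.4 kcal/mol under the calculated value.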